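Start with what sits around the reacting atoms. In `Br[C:2]#[N+:3][O-:8]` the carbon C2 carries a bromine and is tied to N3, which bears the formal positive charge; O8 at the end of the chain bears the negative one. In `C/[CH:1]=[CH:5]\CO` the double bond C5-C1 has a methyl group on C1 and a hydroxymethyl group on C5, both on the same side of the double bond as drawn. The product `C[C@H:1]1[O:8][N:3]=[C:2](Br)[C@H:5]1CO` is a five-membered ring in which the bromine still stands on C2, the methyl group on the carbon next to oxygen, and the hydroxymethyl group on the carbon next to C2.

Reading the two sides against each other, two new bonds are needed. C2-C5 forms and O8-C1 forms. The alkene bond C5-C1 drops to a single bond, and the triple bond C2-N3 is drawn as a double bond in the product. At the saddle point the reacting atoms form a ring of five atoms.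

The saddle point and the minima on both sides were optimised at B3LYP-D3(BJ)/def2-SVP; the two other levels are single points on those structures. What does a synthetic chemist want from this? How high is the barrier, and how far does the number differ when it is quoted at another level? One convention is needed beforehand: unless something else is named, an energy here is an electronic energy at B3LYP-D3(BJ)/def2-SVP in the gas phase, and a barrier is counted from the separated molecules.

The shifts come before the barriers. Taking the second level in turn, set against B3LYP-D3(BJ)/def2-SVP, PBE0-D3(BJ)/def2-TZVP//B3LYP-D3(BJ)/def2-SVP raises the barrier, counted from the separated molecules, by 1.9 kcal/mol, both in electronic energy in the gas phase. For the third level, set against B3LYP-D3(BJ)/def2-SVP, ωB97M-V/def2-TZVP//B3LYP-D3(BJ)/def2-SVP raises the barrier, counted from the separated molecules, by 4.0 kcal/mol, both in electronic energy in the gas phase.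

Now the barriers themselves, in the same order. For this ring closure between the two molecules, the barrier in electronic energy above the separated molecules in the gas phase, always with the saddle point and the minima on both sides as optimised at B3LYP-D3(BJ)/def2-SVP, comes to 6.3 kcal/mol at B3LYP-D3(BJ)/def2-SVP, 8.2 kcal/mol at PBE0-D3(BJ)/def2-TZVP and 10.3 kcal/mol at ωB97M-V/def2-TZVP.

What does the ring formation give back? At the geometry's own level the computed result is a reaction energy in electronic energy between the separate, relaxed molecules of the two sides at B3LYP-D3(BJ)/def2-SVP in the gas phase that comes to -54.8 kcal/mol. The second level yields a reaction energy in electronic energy between the separate, relaxed molecules of the two sides at PBE0-D3(BJ)/def2-TZVP//B3LYP-D3(BJ)/def2-SVP in the gas phase that comes to -59.4 kcal/mol. With the third level the calculation finds a reaction energy in electronic energy between the separate, relaxed molecules of the two sides at ωB97M-V/def2-TZVP//B3LYP-D3(BJ)/def2-SVP in the gas phase that comes to -62.4 kcal/mol.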